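I start at the reactant end, where every bond stands as drawn on the left of `CCC(=O)[C:8]#[N+:1][S-:9].C[C:5](C)=[N:3]C(F)(F)F>>CCC(=O)[C:8]1=[N:1][S:9][N:3](C(F)(F)F)[C:5]1(C)C`. The step drawn here, read from left to right, is a 1,3-dipolar cycloaddition of a nitrile sulfide to an imine. This way round is one of two ways in which these two partners could add; calculation alone does not settle which way such partners take in an experiment.

I read the left partner atom by atom. C8 carries a carbonyl group with an ethyl group on it. C8 is triple-bonded to N1. N1 is bonded to S9. N1 has the formal plus charge and S9 the formal minus charge. That is my three-atom unit: C8, N1, S9, in a chain. Now the right partner. C5 carries two methyl groups. C5 is double-bonded to N3. N3 carries the trifluoromethyl group. That is my two-atom unit: C5 and N3. Neither molecule on the left has a ring.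

Now the right side of the arrow. The molecule there holds a five-membered ring. I walk round it by labels: C8 to N1, N1 to S9, S9 to N3, N3 to C5, C5 back to C8. Two of those links are new. C8-C5 forms. S9-N3 forms. So the carbon end of the chain meets the carbon of the other partner, and the sulfur end meets its nitrogen. C5-N3 drops to a single bond. C8-N1 is drawn triple on the left and double on the right. N1 and S9 carry no formal charge on the right. The carbonyl group stays on C8, the methyl groups on C5, the trifluoromethyl group on N3. I commit to that bookkeeping.

Now I follow the path itself, and I need a footing for the numbers. Unless something else is named, an energy here is an electronic energy at B3LYP-D3(BJ)/def2-SVP in the gas phase and a barrier is counted from the complex of the two partners. The bond orders are of Wiberg's kind, in the IAO basis.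

My eye goes to C8 and C5, and to S9 and N3: at 3% of the stretch of the path in which the bonds change, the electronic energy at B3LYP-D3(BJ)/def2-SVP in the gas phase is 12.7 kcal/mol above the complex of the two partners, with C8-C5 at 2.54 Å (bond order 0.06), S9-N3 at 2.82 Å (0.05).

How high is the top of the path on which C8-C5 and S9-N3 form? It comes out as a barrier of 21.2 kcal/mol above the complex of the two partners, in electronic energy at B3LYP-D3(BJ)/def2-SVP in the gas phase. Beside it stands a barrier of 22.4 kcal/mol above the complex of the two partners, in electronic energy at ωB97M-V/def2-TZVP//B3LYP-D3(BJ)/def2-SVP in the gas phase.

Where does the transition state lie? 39% of the stretch of the path in which the bonds change lies before the transition state. Judged by how far the bond changes have come at the transition state, 36% on average (under 40% early, over 60% late), the transition state is early; the per cent of the stretch says where it lies on the way, which is another measure. The path runs in one stage.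

Again I go to C8-C5 and S9-N3: at 97% of the stretch of the path in which the bonds change, the electronic energy at B3LYP-D3(BJ)/def2-SVP in the gas phase is 7.9 kcal/mol below the complex of the two partners, with C8-C5 at 1.55 Å (bond order 0.94), S9-N3 at 1.99 Å (0.81). The path goes on beyond the point at 97% of that stretch: the energy there is still 8.8 kcal/mol above the minimum at the product end of the path. The calculation gives a -16.7 kcal/mol reaction energy between the minima at the two ends of the path, in electronic energy at B3LYP-D3(BJ)/def2-SVP in the gas phase. This step's reaction energy is better taken from ωB97M-V/def2-TZVP, which on the same geometries gives -29.8 kcal/mol.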